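Exam question: what changes at the bonds in the step `C(F)(CC(=O)N[C:7](C(CCC(O)=O)=O)=[CH2:9])(F)F.[C:4](F)(F)F>>C(F)(F)(CC(N[C:7](C(=O)CCC(=O)O)[CH2:9][C:4](F)(F)F)=O)F`, and how high is its barrier?

C7 and C9 are joined by the double bond of the substrate. C7 carries the nitrogen of an amide group, whose acyl side holds a trifluoromethyl group. C7 also carries the carbon of a ketone, which is linked through two methylene groups to a carboxylic acid group. C9 carries two hydrogens and no other group. C4, the radical carbon of the trifluoromethyl radical, carries three fluorine atoms. As drawn, the step is an addition of a carbon radical at the methylene end of an alkene that bears a carbonyl group.

Two changes can be read off the drawing: C9-C4 forms, and C9-C7 turns into a single bond. No bond breaks, and in the product the radical carbon is C7, which keeps its nitrogen and its ketone carbon.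

How long is C9-C4 at the saddle, and how much has C9-C7 changed there? The computation finds C9-C4 measuring 2.63 Å at the transition state and a C9-C4 distance of 1.52 Å at the product end. The bond between C9 and C7 shows C9-C7 measuring 1.33 Å at the reactant end of the path, a C9-C7 distance of 1.34 Å in the transition structure and a C9-C7 distance of 1.49 Å at the path's end.

What remains is the energy: how high does the barrier lie, and where does the step finish? A neural network potential named OrbMol v2 produced energies and structures. On the energies, barriers start from the two partners' complex, in gas-phase electronic energy. This step has a barrier that comes to 1.2 kcal/mol. Its balance is a reaction energy that comes to -49.3 kcal/mol between the minima at either end. One arrangement and conformer of the partners was followed, and a lower one may exist. The potential stands in for ωB97M-V in def2-TZVPD.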